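Which bonds have to be made and broken in `CC(C)[C:9]#[N+:8][N-:7][CH:4]=[CH2:6]>>CC(C)[C:9]1=[N:8][N:7]=[CH:4][CH2:6]1`, and how high is the barrier of this step?

The step drawn here, read from left to right, is a 1,5-electrocyclisation of an N-vinyl nitrile imine. One bond has to be made, C9-C6, and none is lost outright: the rest of the work is a change of bond order. C4-C6 drops to a single bond, and N7-C4 rises to a double bond. C9-N8, a triple bond on the left of the arrow, is a double bond on the right. The bond between the two nitrogens is drawn single on both sides.

Now read the reactant along its chain of C6, C4, N7, N8 and C9. C6 is the methylene end of the vinyl group, with two hydrogens and no other substituent. C4 carries one hydrogen, is double-bonded to C6 and is also bonded to N7. N7 bears a formal negative charge and no hydrogen. N8 bears a formal positive charge and has two neighbours, N7 and C9. C9 carries the isopropyl group, the one substituent in the molecule, and has no hydrogen. C6 and C9 are the two ends of the chain, so the new bond between them closes a ring.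

The product is a five-membered ring with no formal charge on any atom. C6 is now its one saturated ring atom, a methylene between C4 and C9, and the isopropyl group stays on C9. No hydrogen changes place.

The geometries come from B3LYP-D3(BJ)/def2-SVP; the barriers, electronic energies in the gas phase, count from the reactant at its lowest located minimum. The barrier of this step: 17.5 kcal/mol at B3LYP-D3(BJ)/def2-SVP; 16.6 kcal/mol at B3LYP-D3(BJ)/def2-TZVP; the move, -0.9 kcal/mol. Of its class 100 steps are computed alike: for them that move has a median of -1.2 kcal/mol, and eight of ten lie between -1.5 kcal/mol and -0.8 kcal/mol: this step lies inside that span. The barrier at B3LYP-D3(BJ)/def2-SVP with the class's median added came within 0.4 kcal/mol of the barrier at B3LYP-D3(BJ)/def2-TZVP in eight of ten or more of these steps: allow for as much on a next step of the class. For this step too the sum came within the allowance: 16.3 kcal/mol, 0.3 kcal/mol from its barrier at B3LYP-D3(BJ)/def2-TZVP; taken as it is, the barrier at B3LYP-D3(BJ)/def2-SVP misses that at B3LYP-D3(BJ)/def2-TZVP by 0.9 kcal/mol; this step is one of the 100 steps counted.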